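`C=[C:8]1O[CH:5]=[C:1](C)[O:4]1`

A methylene group sits on C8 and a methyl group on C1 in the step `C=[C:8]1O[CH:5]=[C:1](C)[O:4]1>>C=[C:8]1O[CH:5]1[C:1](C)=[O:4]`.

The steps classed with this one are steps that start from one molecule, taken from a public data set and computed anew; they share one pattern of bonds with it: a carbon-carbon bond forms, a carbon-oxygen bond breaks, a carbon-oxygen single bond becomes a double bond and a carbon-carbon double bond becomes a single bond. Of a structure only the changing bonds, and which of them have an atom in common, decide on membership; 10 non-hydrogen atoms is the largest member's size.

The reactant is a five-membered ring of three carbons and two oxygens. C8 lies between O4 and the unlabelled ring oxygen, and it carries its methylene group by a double bond outside the ring. The unlabelled oxygen also holds C5, a ring carbon with one hydrogen. C5 is double-bonded to C1, the ring carbon that carries the methyl group and is bonded to O4. As drawn, C8 and C5 have no bond between them: the unlabelled oxygen stands between these two carbons. C8-O4 breaks, which opens the five-membered ring, and C8-C5 forms. C1-O4 rises to a double bond, and C1-C5 drops to a single bond. At the saddle point, the reacting atoms C8, C5, C1 and O4 form a ring of four atoms. The product has a new three-membered ring made of C8, C5 and the unlabelled oxygen. C8 now bears the methylene group outside that ring, and C5 bears its hydrogen and an acetyl group built from C1, O4 and the methyl group.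

Electronic energies in the gas phase, barriers from the minimum at the reactant end of the path; both levels on geometries from B3LYP-D3(BJ)/def2-SVP. The barrier of this step: 70.8 kcal/mol at B3LYP-D3(BJ)/def2-SVP; 72.0 kcal/mol at ωB97M-V/def2-TZVP; the move, +1.2 kcal/mol. The class's own record, 82 steps computed alike: a median move of +1.4 kcal/mol, eight of ten from -0.2 kcal/mol to +2.8 kcal/mol: this step lies inside that span. The class moves by +1.4 kcal/mol in the median, by less than its allowance; on a single step the median may help or not; for a next step computed alike expect the barrier at ωB97M-V/def2-TZVP within 1.6 kcal/mol of its barrier at B3LYP-D3(BJ)/def2-SVP plus the class's median: it held in eight of ten or more of these steps. 1.2 kcal/mol is this step's miss with nothing added, 0.2 kcal/mol its miss with the median added (70.8 kcal/mol gives 72.2 kcal/mol, against 72.0 kcal/mol at ωB97M-V/def2-TZVP); the second is within the allowance. This step belongs to the 82 steps counted.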